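`FC(F)[C:3]1=[C:1](Cl)[C:9](=[O:4])[C:6](=[O:2])[O:5]1`

O5-C6 and C6-C9 are the two bonds that break in `FC(F)[C:3]1=[C:1](Cl)[C:9](=[O:4])[C:6](=[O:2])[O:5]1>>[O+:2]#[C-:6].FC(F)[C:3](=[O:5])[C:1](Cl)=[C:9]=[O:4]`, and no pair of atoms that are apart on the left is joined on the right. As drawn, from left to right, this step is a loss of carbon monoxide from a furan-2,3-dione to an alpha-oxoketene.

What is the molecule on the left? It is `[O:2]=[C:6]1[O:5][C:3](C(F)F)=[C:1](Cl)[C:9]1=[O:4]`, a single five-membered ring of four carbons and one oxygen. O5 links C6 to C3. C3 carries the difluoromethyl group and a double bond to C1, and C1 carries the chlorine. C9 and C6 are neighbouring carbonyl carbons, bearing O4 and O2.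

What stands on the right? There are two molecules. One is `[C-:6]#[O+:2]`, carbon monoxide, built from C6 and O2, with a formal negative charge on C6 and a formal positive charge on O2. The other is `[O:4]=[C:9]=[C:1](Cl)[C:3](=[O:5])C(F)F`, an open chain with no ring. It runs from the difluoromethyl group to C3, which bears O5 as a carbonyl oxygen, then to C1, which bears the chlorine, then to C9, which bears O4.

Which of the remaining bonds are drawn differently on the two sides? O5-C3 rises to a double bond. C9-C1 rises to a double bond, and C9 then carries two double bonds. C1-C3 drops to a single bond. C6-O2, double in the ring, is drawn triple in carbon monoxide.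

By reaction energy is meant the difference between the separate, relaxed molecules of the two sides; electronic energies in the gas phase are used throughout; both levels are run on one set of geometries, from B3LYP-D3(BJ)/def2-SVP. From B3LYP/def2-SVP to B3LYP-D3(BJ)/def2-SVP this step's reaction energy goes from 18.0 kcal/mol to 20.9 kcal/mol; the shift is +2.9 kcal/mol. Over 350 counted steps of this class, the median shift is +3.0 kcal/mol and eight of ten fall between +2.6 kcal/mol and +3.2 kcal/mol; this step, one of those counted, lies inside that span. As to a further step of the class, the estimate of the reaction energy at B3LYP-D3(BJ)/def2-SVP is the value at B3LYP/def2-SVP plus 3.0 kcal/mol, usually to within 0.4 kcal/mol, that span's farthest reach from its median; the margin is on the shift between the two levels alone, not on how accurate either level is. Applied to this step, the rule turns 18.0 kcal/mol into 21.0 kcal/mol (plus 3.0 kcal/mol); at B3LYP-D3(BJ)/def2-SVP the calculation gives 20.9 kcal/mol; the difference, 0.1 kcal/mol, is inside the margin.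

How often such an estimate holds was counted on some computed cases of the class; for further cases it may hold less often.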